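The reactant `[H]/[N:8]=[CH:7]/[C:4](C)(C)[C:9]([CH3:1])=[O:10]` carries an imine group and a ketone group on one quaternary carbon. With the atoms labelled, C4 bears two methyl groups, the imine carbon C7 and the carbonyl carbon C9. C7 bears the hydrogen H7 and is double-bonded to the nitrogen N8, and C9 bears the oxygen O10 and the methyl carbon C1. Two channels fork from this one structure.

Channel 2 is drawn as `[H]/N=[CH:7]/[C:4](C)(C)[C:9](C)=O>>C[C:4](C)=[C:7]=N.C[CH:9]=O`. In it C9-H7 forms, C7-H7 breaks, C4-C9 breaks and C4-C7 rises to a double bond. The products are the ketenimine `CC(C)=C=N` and acetaldehyde `CC=O`. Channel 1 is drawn as `[H]/[N:8]=[CH:7]/[C:4](C)(C)[C:9](=[O:10])[CH3:1]>>[O+:10]#[C-:9].C[C:4](C)=[CH:7][NH:8][CH3:1]`. In it C1-N8 forms, C1-C9 breaks, C4-C9 breaks, C7-N8 drops to a single bond, C4-C7 rises to a double bond and C9-O10 rises to a triple bond. The products are carbon monoxide `[C-:9]#[O+:10]`, made of C9 and O10, and the enamine `[CH3:1][NH:8][CH:7]=[C:4](C)C`, in which C1 is bonded to N8. Both channels break C4-C9, and in both C4-C7 rises to a double bond. They differ in the group that shifts: H7 moves from C7 to C9 in channel 2, and the methyl group C1 moves from C9 to N8 in channel 1.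

The forecaster reasoned that a methyl group would be a poor migrating group and would bridge two atoms less readily than a hydrogen. It mistook the carbonyl group for a conjugated one, though the saturated C4 separates that group from the imine, and it expected channel 1 to lose this supposed conjugation and to bend strongly around the quaternary carbon. The forecaster thought that the four-centre shift of channel 2 would be costly as well. It reasoned that a hydrogen would bridge two carbons far more cheaply. The forecaster expected that channel 2 would have the lower barrier, and it guessed a definite size for the gap to channel 1.

The energies are the RGD1 data set's own, at B3LYP-D3/TZVP; the set assigned each saddle point to its reaction with a trained classifier and reports no path followed from any of them at a DFT level; bond orders and charges are ours, at B3LYP-D3(BJ)/def2-SVP on the data set's geometries. Unless something else is named, an energy here is an electronic energy at B3LYP-D3/TZVP in the gas phase, and a barrier is counted from the reactant as the data set optimised it on its own. The blind forecast that channel 2 would have the lower barrier holds: the barrier in electronic energy at B3LYP-D3/TZVP in the gas phase (above the reactant as the data set optimised it on its own) on channel 1, 83.0 kcal/mol, is higher than that on channel 2, 74.2 kcal/mol. Now the size of the gap: the blind forecast of 10.0 kcal/mol for the gap by which channel 2 would lie below the other, both barriers taken in electronic energy at B3LYP-D3/TZVP in the gas phase (above the reactant as the data set optimised it on its own), came out 1.2 kcal/mol too large, which counts as a hit. In the calculation, the barrier in electronic energy at B3LYP-D3/TZVP in the gas phase (above the reactant as the data set optimised it on its own) of channel 2 lies 8.8 kcal/mol below that of channel 1. No winner is named among these channels: the data set holds further channels from this reactant that are not told here. On the two product sides, the reaction energy in electronic energy at B3LYP-D3/TZVP in the gas phase (between the molecules of the two sides, each as the data set optimised it on its own) on channel 2, 27.4 kcal/mol, is higher than that on channel 1, 13.7 kcal/mol.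

The saddle points come next, one channel at a time. The bond orders are of Wiberg's kind, in the IAO basis and the charges are IAO charges, at B3LYP-D3(BJ)/def2-SVP on the data set's geometries. At the saddle point of channel 2 the reacting atoms form a ring of four atoms. For the shifting hydrogen, C9-H7 stands at 71% of its change in bond order at the transition state of channel 2, and C7-H7 stands at 80% of its change in bond order. For the bond between the two heavy atoms, C4-C9 stands at 21% of its change in bond order. Within this one structure, at the transition state of channel 2, C9-H7 is further along than C4-C9, and at the transition state of channel 2, C7-H7 is further along than C4-C9.

At the saddle point of channel 1, five of the six named atoms form a ring, and a bond that changes lies outside it. Around the methyl carbon, C1-N8 stands at 40% of its change in bond order at the transition state of channel 1, and C1-C9 stands at 66% of its change in bond order. At the quaternary carbon, C4-C9 stands at 71% of its change in bond order. Within this structure, at the transition state of channel 1, C1-N8 is less advanced than C1-C9, and at the transition state of channel 1, C1-N8 is less advanced than C4-C9. On the position of the two saddle points between their reactant and product sides, the transition state is central in both channels.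

Charges can be set beside each other at the two atoms of the bond that both channels break. The carbonyl carbon C9 has a charge of 0.24 e on C9 at the transition state of channel 2, beside a charge of 0.18 e on C9 at the transition state of channel 1. The quaternary carbon C4 has a charge of -0.05 e on C4 at the transition state of channel 2, beside a charge of 0.06 e on C4 at the transition state of channel 1.

That shared bond also allows a direct comparison of the two saddle points. Set side by side, the share of its change in bond order that C4-C9 has made at the transition state of channel 2, 21%, is smaller than that at the transition state of channel 1, 71%. Does the share of change in C4-C9 at the transition state go along with the barrier here? In this pair the lower barrier in electronic energy at B3LYP-D3/TZVP in the gas phase goes with the smaller share of its change in bond order that C4-C9 has made at the transition state.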